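We begin with the ring of six atoms at the saddle point, and to name them we put the reaction on the board: `CO[c:6]1[cH:8][cH:4]o[cH:3]1.Fc1cc(F)cc(C[CH:1]=[O:9])c1>>CO[C:6]1=[CH:8][C@@H:4]2O[C@H:3]1[O:9][C@H:1]2Cc1cc(F)cc(F)c1`. Going round, the ring runs C4, C8, C6, C3, O9, C1 and back to C4. The step drawn here, read from left to right, is a hetero-Diels-Alder reaction of a diene with a heterodienophile.

On the left we have a five-membered ring with one oxygen in it. C3 and C4 are the two carbons joined to that oxygen, and C6 carries the methoxy group. The partner is an aldehyde: C1 bears a hydrogen and the methylene that leads to the difluorophenyl ring, and O9 is its oxygen. Reading across to the right, C4-C1 forms and C3-O9 forms. C1-O9 drops to a single bond. C4-C8 and C6-C3 drop to single bonds, and C8-C6 rises to a double bond. The oxygen of the old ring now bridges C3 and C4.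

We have one set of structures to work with: the exo saddle point and the minima on both sides are optimised at B3LYP-D3(BJ)/def2-SVP. Every other level here is a single point on those geometries. How high is the saddle point? What does the reaction energy come to? And how far do these numbers differ from level to level?

We fix the convention. Unless something else is named, an energy here is an electronic energy at B3LYP-D3(BJ)/def2-SVP in the gas phase and a barrier is counted from the separated molecules. The calculation gives this step a 20.5 kcal/mol barrier above the separated molecules, in electronic energy at B3LYP-D3(BJ)/def2-SVP in the gas phase. Beside it on the board we write a reaction energy that comes to -1.7 kcal/mol between the separate, relaxed molecules of the two sides, in electronic energy at B3LYP-D3(BJ)/def2-SVP in the gas phase.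

Now we change the functional and keep the basis set. Here we find a 17.0 kcal/mol barrier above the separated molecules, in electronic energy at PBE0-D3(BJ)/def2-SVP//B3LYP-D3(BJ)/def2-SVP in the gas phase. For the two ends of the step we write down a reaction energy that comes to -9.7 kcal/mol between the separate, relaxed molecules of the two sides, in electronic energy at PBE0-D3(BJ)/def2-SVP//B3LYP-D3(BJ)/def2-SVP in the gas phase. In electronic energy in the gas phase, the change from B3LYP-D3(BJ)/def2-SVP to PBE0-D3(BJ)/def2-SVP//B3LYP-D3(BJ)/def2-SVP lowers the barrier, counted from the separated molecules, by 3.5 kcal/mol.

We keep that functional and change the basis set. The step now carries a 20.0 kcal/mol barrier above the separated molecules, in electronic energy at PBE0-D3(BJ)/def2-TZVP//B3LYP-D3(BJ)/def2-SVP in the gas phase. Its two ends are separated by a reaction energy that comes to -7.5 kcal/mol between the separate, relaxed molecules of the two sides, in electronic energy at PBE0-D3(BJ)/def2-TZVP//B3LYP-D3(BJ)/def2-SVP in the gas phase. In electronic energy in the gas phase, the change from B3LYP-D3(BJ)/def2-SVP to PBE0-D3(BJ)/def2-TZVP//B3LYP-D3(BJ)/def2-SVP moves the barrier, counted from the separated molecules, by 0.5 kcal/mol: the two values count as about the same.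

Three further functionals remain, each with that same basis set. What does M06-2X/def2-TZVP make of this saddle point? We note a 24.8 kcal/mol barrier above the separated molecules, in electronic energy at M06-2X/def2-TZVP//B3LYP-D3(BJ)/def2-SVP in the gas phase, and next to it a reaction energy that comes to -4.8 kcal/mol between the separate, relaxed molecules of the two sides, in electronic energy at M06-2X/def2-TZVP//B3LYP-D3(BJ)/def2-SVP in the gas phase. In electronic energy in the gas phase, the change from B3LYP-D3(BJ)/def2-SVP to M06-2X/def2-TZVP//B3LYP-D3(BJ)/def2-SVP raises the barrier, counted from the separated molecules, by 4.3 kcal/mol.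

What about ωB97X-D/def2-TZVP? On the board goes a 25.8 kcal/mol barrier above the separated molecules, in electronic energy at ωB97X-D/def2-TZVP//B3LYP-D3(BJ)/def2-SVP in the gas phase, and with it a reaction energy that comes to -3.0 kcal/mol between the separate, relaxed molecules of the two sides, in electronic energy at ωB97X-D/def2-TZVP//B3LYP-D3(BJ)/def2-SVP in the gas phase. In electronic energy in the gas phase, the change from B3LYP-D3(BJ)/def2-SVP to ωB97X-D/def2-TZVP//B3LYP-D3(BJ)/def2-SVP raises the barrier, counted from the separated molecules, by 5.3 kcal/mol.

And ωB97M-V/def2-TZVP? The last column has a 23.2 kcal/mol barrier above the separated molecules, in electronic energy at ωB97M-V/def2-TZVP//B3LYP-D3(BJ)/def2-SVP in the gas phase, and under it a reaction energy that comes to -6.3 kcal/mol between the separate, relaxed molecules of the two sides, in electronic energy at ωB97M-V/def2-TZVP//B3LYP-D3(BJ)/def2-SVP in the gas phase. In electronic energy in the gas phase, the change from B3LYP-D3(BJ)/def2-SVP to ωB97M-V/def2-TZVP//B3LYP-D3(BJ)/def2-SVP raises the barrier, counted from the separated molecules, by 2.7 kcal/mol.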